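`COc1cccc([N:7]([SiH3:3])[C:6](C)=[O:5])c1`

At the reactant end of the path, Si3 is bonded to N7, and O5 is bonded to C6 alone. N7 carries three substituents: Si3, the carbonyl carbon C6 and an aromatic ring with a methoxy group on it. C6 bears a methyl group beside its double bond to O5, and Si3 carries three hydrogen atoms. The molecule is neutral, with no formal charges. The step as drawn connects this structure with its isomer: `COc1cccc([N:7]([SiH3:3])[C:6](C)=[O:5])c1>>COc1cccc(/[N:7]=[C:6](\C)[O:5][SiH3:3])c1`. As drawn, from left to right, this step is a 1,3-shift of a silyl group from nitrogen to oxygen.

Both sides hold the same atoms, and only the connections around Si3, N7, C6 and O5 differ. Comparing the two sides of the arrow, Si3-O5 forms and Si3-N7 breaks. The drawing also relocates the double bond: N7-C6 rises to a double bond and C6-O5 drops to a single bond. On the right-hand side N7 has two neighbours, C6 and a ring carbon, while O5 links C6 to Si3. Si3 has four neighbours on both sides: three hydrogen atoms and one heavy atom, N7 on the left and O5 on the right. C6 has three neighbours on both sides: N7, O5 and the methyl carbon. The ring, its methoxy group and the methyl group on C6 stand unchanged on both sides. The drawing alone leaves open what the path costs and where on it the transition state lies.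

The level is B3LYP-D3(BJ)/def2-SVP in the gas phase and the energies are given in electronic energy, unless something else is named; a barrier is counted from the minimum at the reactant end of the path. For the bonds, the bond orders are of Wiberg's kind, in the IAO basis. What are the distances and bond orders of Si3-O5 and Si3-N7 on the climb? At 25% of the stretch of the path in which the bonds change the electronic energy at B3LYP-D3(BJ)/def2-SVP in the gas phase is 6.9 kcal/mol above the minimum at the reactant end of the path, with Si3-O5 at 2.12 Å (bond order 0.24), Si3-N7 at 1.90 Å (0.67). Where does the transition state lie? The transition state comes at 45% of the stretch of the path in which the bonds change. How far has the bond-order change of the two bonds gone at that point? The two forming and breaking bonds have made 52% of their change in bond order at the transition state, on average: by that measure (under 40% early, over 60% late) it is central; where it lies on the way, in per cent of the stretch, is another measure. The path runs in one stage. How high does the transition state stand? In the calculation, the climb comes out as a 12.2 kcal/mol barrier in electronic energy above the minimum at the reactant end of the path at B3LYP-D3(BJ)/def2-SVP in the gas phase. Beside it stands a 10.4 kcal/mol barrier in electronic energy above the minimum at the reactant end of the path at ωB97M-V/def2-TZVP//B3LYP-D3(BJ)/def2-SVP in the gas phase.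

The bonds to read next are again Si3-O5 and Si3-N7. At 50% of the stretch of the path in which the bonds change the electronic energy at B3LYP-D3(BJ)/def2-SVP in the gas phase is 11.7 kcal/mol above the minimum at the reactant end of the path, with Si3-O5 at 1.89 Å (bond order 0.51), Si3-N7 at 2.07 Å (0.40). The point at 50% of that stretch is not the path's end: its energy stands 8.6 kcal/mol above the minimum at the product end of the path. The step as a whole carries a reaction energy in electronic energy between the minima at the two ends of the path at B3LYP-D3(BJ)/def2-SVP in the gas phase that comes to 3.1 kcal/mol.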